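The three-atom molecule `[CH:4]#[N+:8][NH-:1]` has two reacting ends. C4 carries a single hydrogen and is joined to N8, which bears the positive formal charge; N1, the other end, carries a single hydrogen and the negative formal charge. The alkene `C[C:3](CC#N)=[CH2:2]` also has two distinct ends. C2 is a methylene end with nothing on it beyond its two hydrogens, while C3 bears a methyl group and a cyanomethyl group, and the cyano group stands one saturated carbon away from C3.

The two molecules can join in two ways, and each way makes two new bonds. On the path called substituted carbon at nitrogen, `[CH:4]#[N+:8][NH-:1].C[C:3](CC#N)=[CH2:2]>>C[C@:3]1(CC#N)[NH:1][N:8]=[CH:4][CH2:2]1`, C4-C2 forms and N1-C3 forms. On the path called substituted carbon at carbon, `[CH:4]#[N+:8][NH-:1].C[C:3](CC#N)=[CH2:2]>>C[C@@:3]1(CC#N)[CH:4]=[N:8][NH:1][CH2:2]1`, C4-C3 forms and N1-C2 forms. In both products a ring of five atoms closes, and C3 becomes a ring atom that keeps its methyl and cyanomethyl groups. The old double bond between C2 and C3 drops to a single bond in each product, and the triple bond between C4 and N8 drops to a double bond. The new neighbour of C3 is N1 on one path and C4 on the other.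

From these structures alone, the forecaster reasoned that the alkene's donor orbital would be concentrated on C2. It reasoned that the carbon end C4 would have the larger coefficient in the frontier orbital paired with that donor orbital. The forecaster argued that electronics would therefore join C4 to C2 and N1 to C3. The forecaster judged that the substituents on C3 would point the same way. It reasoned that the small nitrogen end N1, with its single hydrogen, would be tolerated at C3 better than the carbon end C4. The forecaster expected that the two effects would combine. The forecaster expected that the substituted carbon at nitrogen path would have the lower barrier by a clear margin. It thought that the methyl and cyanomethyl groups would keep that margin from being enormous.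

Here the level is ωB97M-V/def2-TZVP//B3LYP-D3(BJ)/def2-SVP in the gas phase, energies are told in electronic energy and a barrier is measured from the separated molecules, save where something else is named. The blind forecast that the substituted carbon at nitrogen path would have the lower barrier holds: the barrier in electronic energy above the separated molecules at ωB97M-V/def2-TZVP//B3LYP-D3(BJ)/def2-SVP in the gas phase on the substituted carbon at nitrogen path, 7.8 kcal/mol, is lower than that on the substituted carbon at carbon path, 9.1 kcal/mol. On the size of the separation between the two barriers, the blind forecast of 3.5 kcal/mol for the gap by which the substituted carbon at nitrogen path would lie below the other, both barriers taken in electronic energy above the separated molecules at ωB97M-V/def2-TZVP//B3LYP-D3(BJ)/def2-SVP in the gas phase, came out 2.2 kcal/mol too large.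

At each transition state the reacting atoms form a ring of five atoms. The bond orders are of Wiberg's kind, in the IAO basis, at B3LYP-D3(BJ)/def2-SVP. With that measure in hand, the next thing to ask is how far each new bond has come. C4-C2 stands at 27% of its change in bond order at the transition state of the substituted carbon at nitrogen path, and N1-C3 stands at 20% of its change in bond order. The rival pair joins C4 to C3 and N1 to C2. C4-C3 stands at 28% of its change in bond order at the transition state of the substituted carbon at carbon path, and N1-C2 stands at 26% of its change in bond order. C4-C3 and N1-C2 are about equally far along at the transition state of the substituted carbon at carbon path.

With both saddle points described, the two barriers can now be set against each other. The substituted carbon at nitrogen path is favoured over the substituted carbon at carbon path, of the paths computed. In numbers, the barrier in electronic energy above the separated molecules at ωB97M-V/def2-TZVP//B3LYP-D3(BJ)/def2-SVP in the gas phase of the substituted carbon at nitrogen path lies 1.3 kcal/mol below that of the substituted carbon at carbon path.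

What sets the two saddle points apart? How far have the forming bonds come on average? The mean share of their change in bond order that the two forming bonds have made at the transition state of the substituted carbon at carbon path, 27%, and that at the transition state of the substituted carbon at nitrogen path, 24%, are about the same. How evenly do the two new bonds advance on each path? The synchronicity at the transition state of the substituted carbon at carbon path, 0.98, is larger than that at the transition state of the substituted carbon at nitrogen path, 0.85. For the place of each saddle point along its path, the transition state is early in both paths.

The method used for the geometries yields its own pair of barriers. Here the barrier in electronic energy above the separated molecules at B3LYP-D3(BJ)/def2-SVP in the gas phase on the substituted carbon at nitrogen path, 4.1 kcal/mol, is lower than that on the substituted carbon at carbon path, 5.7 kcal/mol. The two products remain to be compared, each at the end of its own path. The reaction energy in electronic energy between the separate, relaxed molecules of the two sides at ωB97M-V/def2-TZVP//B3LYP-D3(BJ)/def2-SVP in the gas phase on the substituted carbon at carbon path, -67.0 kcal/mol, is higher than that on the substituted carbon at nitrogen path, -69.5 kcal/mol.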